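`[CH:4]#[N+:7][NH-:1].COC(C[C:3]#[CH:5])OC`

I start with the ring of five reacting atoms: N1, N7 and C4 from one partner, C3 and C5 from the other. Here is the step as drawn: `[CH:4]#[N+:7][NH-:1].COC(C[C:3]#[CH:5])OC>>COC(C[c:3]1[nH:1][n:7][cH:4][cH:5]1)OC`. As drawn, from left to right, this step is a 1,3-dipolar cycloaddition of a nitrile imine to an alkyne.

I take the partners one at a time. In `[CH:4]#[N+:7][NH-:1]`, C4 carries one hydrogen and a triple bond to N7. N7 carries the formal plus charge and is bonded to N1. N1 carries the formal minus charge and one hydrogen. So this chain of three atoms has C4 and N1 as its ends.

Then `COC(C[C:3]#[CH:5])OC`. C3 and C5 are joined by a triple bond. C5 is the terminal carbon and carries a hydrogen. C3 carries the methylene group, and that group leads on to the carbon with the two methoxy groups. This side chain is drawn alike on both sides of the reaction.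

Now the product, `COC(C[c:3]1[nH:1][n:7][cH:4][cH:5]1)OC`. I walk round its ring: N1, N7, C4, C5, C3, and back to N1. That ring has five members. The side chain stays on C3. N1 keeps its hydrogen, and the product carries no formal charge. Two bonds form: C4-C5 and N1-C3. So the terminal carbon C5 is joined to C4, and the substituted carbon C3 is joined to N1.

That settles the drawing. I fix my terms for the path. Here the level is B3LYP-D3(BJ)/def2-SVP in the gas phase, energies are told in electronic energy and a barrier is measured from the complex of the two partners, save where something else is named. The bond orders are of Wiberg's kind, in the IAO basis and the charges are IAO charges.

Where does the transition state lie? The transition state is reached at 21% of the stretch of the path in which the bonds change.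

How far has the bond change come there? The two forming bonds have made 16% of their change in bond order at the transition state, on average: by that measure (under 40% early, over 60% late) it is early; where it lies on the way, in per cent of the stretch, is another measure.

I note the overall form of the path. Along the path the bonds change in one stage.

How high is the transition state? The calculation finds a barrier of 14.2 kcal/mol in electronic energy above the complex of the two partners at B3LYP-D3(BJ)/def2-SVP in the gas phase. Right beside it stands a barrier of 15.6 kcal/mol in electronic energy above the complex of the two partners at ωB97M-V/def2-TZVP//B3LYP-D3(BJ)/def2-SVP in the gas phase.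

I commit to following the two new bonds now. My eyes go to C4-C5 and N1-C3. Once 48% of the stretch of the path in which the bonds change lies behind, the electronic energy at B3LYP-D3(BJ)/def2-SVP in the gas phase has come to 2.4 kcal/mol below the complex of the two partners; C4-C5 measures 1.99 Å (bond order 0.68), N1-C3 measures 2.12 Å (0.56).

I stay on the same atoms: C4 and C5, N1 and C3. Once 96% of that stretch lies behind, the energy has come to -91.4 kcal/mol; C4-C5 measures 1.47 Å (bond order 1.25), N1-C3 measures 1.48 Å (1.15).

The path goes on beyond the point at 96% of that stretch: the energy there is still 12.2 kcal/mol above the minimum at the product end of the path. The step has a reaction energy that comes to -103.6 kcal/mol in electronic energy between the minima at the two ends of the path at B3LYP-D3(BJ)/def2-SVP in the gas phase.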